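The methyl member is drawn as `C[CH:7]=[C:4]=O.Fc1cc(F)cc([CH:1]=[O:5])c1>>C[C@H:7]1[C:4](=O)[O:5][C@@H:1]1c1cc(F)cc(F)c1`, and the fluoro member as `O=[C:4]=[CH:7]F.Fc1cc(F)cc([CH:1]=[O:5])c1>>O=[C:4]1[C@@H:7](F)[C@H:1](c2cc(F)cc(F)c2)[O:5]1`.

The pair shown is made of two reactions of a single class: from left to right as drawn, a [2+2] cycloaddition of a ketene with a carbonyl compound to a beta-lactone each time.

Both members share their aldehyde, an aromatic ring with two fluorine atoms, whose carbonyl carbon is C1 and whose carbonyl oxygen is O5. Each left-hand side holds two separate molecules: that aldehyde and a ketene, in which C7 is double-bonded to C4, and C4 is double-bonded to an oxygen atom. Each right-hand side holds a single molecule, a beta-lactone whose four-membered ring runs through C1, C7, C4 and O5. The right-hand side has two bonds that the left-hand side lacks: C7-C1 joins the two carbon atoms C7 and C1, and C4-O5 joins the ketene's carbon C4 to the aldehyde's oxygen. Two double bonds of the left-hand side are gone: C7-C4 drops to a single bond, and C1-O5 drops to a single bond. The one group that is changed sits directly on an atom whose bonds change, C7: a methyl group in the methyl member, a fluorine atom in the fluoro member. On the left-hand side it stands on the ketene carbon C7, and on the right-hand side on the ring carbon C7, between C1 and C4.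

Either member's reaction energy is a difference between the separate, relaxed molecules of the two sides: right-hand side less left-hand side; reaction energies are ranked with their signs, the more negative being the lower, and not ranked at 1.0 kcal/mol or less apart; the level B3LYP-D3(BJ)/def2-SVP and the gas phase are common to the four reaction energies; neither kind of energy has structures of its own: structures and harmonic frequencies are those of B3LYP-D3(BJ)/def2-SVP; free energy is meant at 298.15 K, with each molecule as an ideal gas at 1 atm; both reactions join two molecules into one; the entropy lost with the free motion of two molecules enters only the free energy, with a plus sign. Taken in electronic energy, the reaction energy is -30.4 kcal/mol in the methyl member's case and -40.0 kcal/mol in the fluoro member's; the fluoro member's reaction energy is the lower of the two, by 9.6 kcal/mol. The reaction energies in free energy are -13.3 kcal/mol (the methyl member) and -23.0 kcal/mol (the fluoro member): the fluoro member is lower in reaction energy by 9.7 kcal/mol. Subtracting the methyl member's reaction energy from the fluoro member's gives the energy of a formal exchange: the fluoro member's reaction forwards, the methyl member's backwards. The shifts from electronic energy to free energy are +17.1 kcal/mol (the methyl member) and +17.0 kcal/mol (the fluoro member); the difference was -9.6 kcal/mol and becomes -9.7 kcal/mol: a change of 0.1 kcal/mol. The count for this class covers 461 pairs built from 357 reactions: 0.3 kcal/mol is the median size of a difference's change, 18.1 kcal/mol that of a reaction energy's shift; in eight pairs out of ten the change is 0.7 kcal/mol or less; a lower member can be named in electronic energy in 393 pairs: in free energy the same member is lower in 378, the other in none, and the call is too close in 15; this pair is part of that count. Looking ahead to the next pair of this class, take the difference in free energy to be its value in electronic energy: within 0.7 kcal/mol of that value eight times out of ten; in 378 of the 393 ranked pairs the lower member stays the same; for a single reaction energy the median shift is 18.1 kcal/mol, two times the difference's 0.3 kcal/mol or more; what is measured is the change of the kind of energy, not the error of the harmonic treatment. The rule, applied to this pair, misses by 0.1 kcal/mol, within the 0.7 kcal/mol allowed; the fluoro member stays the lower member, in electronic energy and in free energy.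

How often such an estimate holds was counted on some computed cases of the class; for further cases it may hold less often.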